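What strikes the eye on seeing `O=C(OC)[C@@H](CCC[C@@]1(CCc2c(C)[c:4]([O-:3])c(C)c(c2O1)C)C)C.[Br:2][CH2:5]C=C>>Cc1[c:4](c(c2CC[C@](CCC[C@@H](C)C(=O)OC)(C)Oc2c1C)C)[O:3][CH2:5]C=C.[Br-:2]`? The forecaster thought of O3 attacking C5 from the back, with bromide leaving on the opposite side. The step is an SN2 attack on an alkyl halide by an aryloxide. The substrate has a benzene ring with three methyl groups, fused to a six-membered ring that holds a ring oxygen, and a side chain that ends in an ester group. Neither stereocentre is one of the reacting atoms. O3 is bonded to the ring carbon C4 and carries the negative charge. In the allyl bromide, C5 is a methylene carbon bonded to Br2 and to the vinyl group. The O3-C5 bond forms and the C5-Br2 bond breaks.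

The forecaster reasoned that the three ring methyl groups and the ring oxygen would push up the basicity of O3. It judged that the two methyl groups beside C4 would cost little at a primary carbon. The forecaster argued that the vinyl group should help through overlap with the p-type orbital at C5. Making a strong carbon-oxygen bond and releasing bromide, a much weaker base, should make the step clearly exothermic, and that should place the transition state fairly early. The forecaster reasoned that the spread-out charge of the aryloxide would keep a real barrier in place. It expected the free energy correction to add to the electronic barrier, because a tight transition state would lose some soft motions. The forecaster expected the carbon-bromine bond to be clearly stretched. The forming carbon-oxygen bond should stay some distance from its final length.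

Both geometries and energies stem from the neural network potential OrbMol v2. For everything below, the zero is the two partners' complex, in gas-phase free energy (low modes after Grimme, 1 atm and 298 K), unless said otherwise. The climb comes out as a 12.3 kcal/mol barrier. The blind guess of 10.5 kcal/mol for the barrier turned out 1.8 kcal/mol too low. The path began from one initial conformer.

Next, the shape of the saddle point, which has O3-C5-Br2 at 170° at the saddle. GFN2-xTB yielded charges and Wiberg bond orders. The same structure carries O3-C5 with a bond order of 0.26 in the transition structure and C5-Br2 with a bond order of 0.50, beside C4-O3 with a bond order of 1.29. The substrate has given up charge at the transition state, and the allyl bromide has taken up charge at the saddle point.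

Now the distances, with the bond to bromine as the one to read off here: the computation yields C5-Br2 at 1.98 Å in the path's first minimum and a C5-Br2 distance of 2.38 Å in the transition state. The guess of 2.36 Å for C5-Br2 lay 0.02 Å too short. The new bond to oxygen measures an O3-C5 distance of 1.43 Å in the path's last minimum, against an O3-C5 distance of 2.13 Å in the transition state. The forecast of 2.05 Å for O3-C5 ended up 0.08 Å too short. The potential mimics ωB97M-V with def2-TZVPD.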